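Start at the reactant end and trust only what is drawn: `Cl[C:9]#[N+:7][O-:4].COB(OC)[C:5]#[CH:3]>>COB(OC)[c:5]1[o:4][n:7][c:9](Cl)[cH:3]1`. The left-hand molecule, `[O-:4][N+:7]#[C:9]Cl`, is a short chain. C9 carries the chlorine and is triply bonded to N7; N7 carries a formal positive charge and is singly bonded to O4, which carries a formal negative charge. The other molecule, `[CH:3]#[C:5]B(OC)OC`, has a triple bond between C3 and C5. C3 carries a hydrogen, and C5 carries a boron atom with two methoxy groups. The right-hand side, `COB(OC)[c:5]1[cH:3][c:9](Cl)[n:7][o:4]1`, holds a ring of five atoms: C5, O4, N7, C9 and C3. Check that ring against the reactants, atom by atom. The chlorine is still on C9, the boron group is still on C5, the hydrogen is still on C3, and the two methoxy groups are untouched. Two bonds must form, C9-C3 and O4-C5. C9-N7 and C3-C5 are triple bonds on the left and ring bonds on the right, and N7-O4 stands in the ring. As drawn, from left to right, this step is a 1,3-dipolar cycloaddition of a nitrile oxide to an alkyne.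

A sceptic wants the terms stated in advance of any number. Here the level is B3LYP-D3(BJ)/def2-SVP in the gas phase, energies are told in electronic energy and a barrier is measured from the complex of the two partners, save where something else is named. By bond order is meant the Wiberg bond order in the IAO basis, by charge the IAO charge.

How far apart do C9 and C3 stand, and O4 and C5, near the start of the stretch? In the calculation, once 3% of the stretch of the path in which the bonds change lies behind, the electronic energy at B3LYP-D3(BJ)/def2-SVP in the gas phase has come to 7.4 kcal/mol above the complex of the two partners; C9-C3 measures 2.47 Å (bond order 0.09), O4-C5 measures 2.70 Å (0.05).

Where does the transition state lie? The transition state lies at 17% of the stretch of the path in which the bonds change. How high is it? The calculation gives a barrier of 9.3 kcal/mol in electronic energy above the complex of the two partners at B3LYP-D3(BJ)/def2-SVP in the gas phase. Beside it stands a barrier of 12.4 kcal/mol in electronic energy above the complex of the two partners at ωB97M-V/def2-TZVP//B3LYP-D3(BJ)/def2-SVP in the gas phase. And how far have the bond changes come at that point? Judged by how far the bond changes have come at the transition state, 15% on average (under 40% early, over 60% late), the transition state is early; the per cent of the stretch says where it lies on the way, which is another measure.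

Now the two new bonds, each taken on its own. Do C9-C3 and O4-C5 change together, or one after the other? Along the path O4-C5 lags behind C9-C3. Where along the stretch does each one reach the middle of its change? C9-C3 has made half of its change by 37% of the stretch of the path in which the bonds change, and O4-C5 has made half of its change by 60% of that stretch.

What do C9-C3 and O4-C5 measure near the close of the stretch? On the computed path, once 98% of the stretch of the path in which the bonds change lies behind, the electronic energy at B3LYP-D3(BJ)/def2-SVP in the gas phase has come to 66.4 kcal/mol below the complex of the two partners; C9-C3 measures 1.45 Å (bond order 1.19), O4-C5 measures 1.47 Å (1.04).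

At 98% of that stretch the path is not yet at its end: the energy there lies 14.7 kcal/mol above the minimum at the product end of the path. For the step as a whole, the calculation finds a reaction energy of -81.1 kcal/mol in electronic energy between the minima at the two ends of the path at B3LYP-D3(BJ)/def2-SVP in the gas phase.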